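I begin with the drawing: `N#C[c:6]1[cH:1][cH:9]o[cH:7]1.O=C1C=C(Br)C(=O)[CH:3]=[CH:8]1>>N#C[C:6]1=[CH:1][C@@H:9]2O[C@H:7]1[C@@H:8]1C(=O)C=C(Br)C(=O)[C@H:3]21`. In the five-membered ring of `N#C[c:6]1[cH:1][cH:9]o[cH:7]1`, C7 and C9 both sit on the ring oxygen. The cyano group sits on C6, right next to C7. C9 has C1 as its neighbour, and C1 carries a hydrogen. In `O=C1[CH:8]=[CH:3]C(=O)C(Br)=C1`, C3 and C8 are the two hydrogen-bearing carbons of a double bond. Each of them sits next to a carbonyl group. The bromine sits on the other carbon-carbon double bond of that six-membered ring.

Two bonds form: C9-C3 and C7-C8. C1-C6 rises to a double bond. C9-C1 drops to a single bond. C6-C7 drops to a single bond. C3-C8 drops to a single bond. At the transition state the reacting atoms form a ring of six atoms, endo.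

As drawn, from left to right, this step is a Diels-Alder reaction.

The forecaster judged the double bond of the quinone well activated. The forecaster reasoned that the cyano group would drain the diene. The forecaster expected the furan to surrender its ring stabilisation at the transition state. The forecaster expected a barrier somewhat above that of a plain furan with a quinone. The forecaster expected a reaction clearly but not strongly exothermic, because that ring stabilisation would be lost.

Now I need an energy. Here the level is ωB97M-V/def2-TZVP//B3LYP-D3(BJ)/def2-SVP in the gas phase, energies are told in electronic energy and a barrier is measured from the separated molecules, save where something else is named. The calculation gives a 16.1 kcal/mol barrier above the separated molecules, in electronic energy at ωB97M-V/def2-TZVP//B3LYP-D3(BJ)/def2-SVP in the gas phase. The blind forecast of 18.0 kcal/mol for the barrier in electronic energy above the separated molecules at ωB97M-V/def2-TZVP//B3LYP-D3(BJ)/def2-SVP in the gas phase came out 1.9 kcal/mol too high, which counts as a hit.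

I go through the kinds of energy one at a time. With zero-point energy I get a 17.1 kcal/mol barrier above the separated molecules, in electronic energy with zero-point energy at ωB97M-V/def2-TZVP//B3LYP-D3(BJ)/def2-SVP in the gas phase. Enthalpy brings a 16.6 kcal/mol barrier above the separated molecules, in enthalpy at ωB97M-V/def2-TZVP//B3LYP-D3(BJ)/def2-SVP in the gas phase. Harmonic free energy brings a 30.7 kcal/mol barrier above the separated molecules, in free energy (harmonic, 1 atm) at ωB97M-V/def2-TZVP//B3LYP-D3(BJ)/def2-SVP in the gas phase.

The treatment of low modes after Grimme gives each vibration an entropy between that of a harmonic oscillator and that of a free rotor, closer to the rotor the softer the vibration, while zero-point energy and enthalpy stay harmonic. With that treatment I have a 31.5 kcal/mol barrier above the separated molecules, in free energy (low modes after Grimme, 1 atm) at ωB97M-V/def2-TZVP//B3LYP-D3(BJ)/def2-SVP in the gas phase.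

Now the standard state. The harmonic treatment gives a 28.8 kcal/mol barrier above the separated molecules, in free energy (harmonic, 1 M) at ωB97M-V/def2-TZVP//B3LYP-D3(BJ)/def2-SVP in the gas phase. The Grimme treatment gives a 29.6 kcal/mol barrier above the separated molecules, in free energy (low modes after Grimme, 1 M) at ωB97M-V/def2-TZVP//B3LYP-D3(BJ)/def2-SVP in the gas phase.

Next, the starting point. The two partners also have a complex, and I can count from there. From that complex the climb is a 23.3 kcal/mol barrier above the complex of the two partners, in electronic energy at ωB97M-V/def2-TZVP//B3LYP-D3(BJ)/def2-SVP in the gas phase. The same zero carries a 25.0 kcal/mol barrier above the complex of the two partners, in free energy (low modes after Grimme, 1 M) at ωB97M-V/def2-TZVP//B3LYP-D3(BJ)/def2-SVP in the gas phase. Counted from the complex of the two partners the barrier in electronic energy at B3LYP-D3(BJ)/def2-SVP in the gas phase is 9.6 kcal/mol higher than counted from the separated molecules. The depth of the complex is no sharp number here: in a double-zeta basis close partners borrow each other's basis functions, and that lowers both the complex and the transition state by a few kcal/mol against the separated molecules.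

Now, where the step leads. The path has a reaction energy of 2.9 kcal/mol between the minima at the two ends of the path, in electronic energy at B3LYP-D3(BJ)/def2-SVP in the gas phase. The path also has a reaction energy of -3.7 kcal/mol between the minima at the two ends of the path, in electronic energy at ωB97M-V/def2-TZVP//B3LYP-D3(BJ)/def2-SVP in the gas phase. The step has a reaction energy of -10.9 kcal/mol between the separate, relaxed molecules of the two sides, in electronic energy at ωB97M-V/def2-TZVP//B3LYP-D3(BJ)/def2-SVP in the gas phase. The blind forecast of -11.0 kcal/mol for the reaction energy in electronic energy between the separate, relaxed molecules of the two sides at ωB97M-V/def2-TZVP//B3LYP-D3(BJ)/def2-SVP in the gas phase came out 0.1 kcal/mol too low, which counts as a hit.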